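`Cl[B:7](Cl)[C@@H:5]1[CH:3]=[CH:9][CH:1]=[CH:2]1`

The molecule is a five-membered carbon ring carrying a boron atom with two chlorines on it. That boron, B7, sits on C5, the one saturated carbon of the ring, which also keeps a hydrogen. Next to C5 stand C3 and C2, and both belong to double bonds: C3 is double-bonded to C9, and C2 to C1. The step as drawn is `Cl[B:7](Cl)[C@@H:5]1[CH:3]=[CH:9][CH:1]=[CH:2]1>>Cl[B:7](Cl)[C@H:3]1[CH:5]=[CH:2][CH:1]=[CH:9]1`. As drawn, from left to right, this step is a [1,5]-sigmatropic shift of a boryl group around a cyclopentadiene ring. The molecules on the two sides of this step are the same, though atoms have changed places: the step is degenerate.

On the right-hand side B7 sits on C3, and C3 is now the saturated carbon. B7-C3 forms and B7-C5 breaks. C5-C2 rises to a double bond, C9-C1 rises to a double bond, C3-C9 drops to a single bond and C1-C2 drops to a single bond.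

From the structures one would expect an easy shift, with the empty orbital on boron reaching over to bridge C3 and C5. The forecaster reasoned that the lone pairs of the chlorines should blunt that orbital somewhat, and it judged the height of the barrier by weighing these two effects. The forecaster reasoned that the transition state would sit halfway, since both sides of the step were the same compound. It expected B7-C3 and B7-C5 to change together and the path to run in a single smooth stage with no intermediate.

Unless something else is named, an energy here is an electronic energy at B3LYP-D3(BJ)/def2-SVP in the gas phase, and a barrier is counted from the minimum at the reactant end of the path. For the bonds, by bond order is meant the Wiberg bond order in the IAO basis. Look at B7, C3 and C5 on the climb: at 25% of the stretch of the path in which the bonds change the electronic energy at B3LYP-D3(BJ)/def2-SVP in the gas phase is 3.5 kcal/mol above the minimum at the reactant end of the path, with B7-C3 at 2.04 Å (bond order 0.25), B7-C5 at 1.61 Å (0.83).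

Where does the transition state lie? The transition state comes at 50% of the stretch of the path in which the bonds change. The blind forecast that the transition state would be central holds: the two forming and breaking bonds have made 50% of their change in bond order at the transition state, on average: by that measure (under 40% early, over 60% late) it is central; where it lies on the way, in per cent of the stretch, is another measure.

Do B7-C3 and B7-C5 change together or one after the other? The blind forecast that the two bonds would change together along the path is left without a verdict here.

For the top of the path the calculation gives a barrier in electronic energy above the minimum at the reactant end of the path at ωB97M-V/def2-TZVP//B3LYP-D3(BJ)/def2-SVP in the gas phase that comes to 6.7 kcal/mol. Beside it stands a barrier in electronic energy above the minimum at the reactant end of the path at B3LYP-D3(BJ)/def2-SVP in the gas phase that comes to 6.5 kcal/mol. The blind forecast of 12.0 kcal/mol for the barrier in electronic energy above the minimum at the reactant end of the path at B3LYP-D3(BJ)/def2-SVP in the gas phase lies 5.5 kcal/mol over the calculated value. On the shape of the path, the blind forecast that the path would run in one stage holds: the path has a single stage.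

Past the top, look again at B7, C3 and C5: at 99% of the stretch of the path in which the bonds change the electronic energy at B3LYP-D3(BJ)/def2-SVP in the gas phase is 1.0 kcal/mol above the minimum at the reactant end of the path, with B7-C3 at 1.59 Å (bond order 0.89), B7-C5 at 2.23 Å (0.15). The step closes with a reaction energy in electronic energy between the minima at the two ends of the path at B3LYP-D3(BJ)/def2-SVP in the gas phase that comes to 0.0 kcal/mol.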